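The forecaster had before it the drawn reactant `C#[C:5][CH2:8][C@:7]1(C)C[NH:2]1`, the drawn product `C#[C:5][NH:2]C[C:7](=[CH2:8])C`, the bonds that change and the question asked; no energy, distance or bond order from the calculation was available to it. The structures themselves say a good deal. In the reactant a three-membered ring holds N2 and the quaternary carbon C7, which also bears a methyl group and the methylene C8. C8 in turn is joined to C5, the inner carbon of a terminal alkyne. In the product the alkynyl group stands on nitrogen. The bond C5-N2 forms, C8-C5 breaks, C7-N2 breaks, and C7-C8 rises to a double bond. The labelled reaction is `C#[C:5][CH2:8][C@:7]1(C)C[NH:2]1>>C#[C:5][NH:2]C[C:7](C)=[CH2:8]`, and the reacting atoms form a ring of four atoms at the transition state.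

From these structures the forecaster reasoned that the alkynyl group shifts from carbon to nitrogen while the small ring opens. It thought that orbital overlap in so tight a cyclic arrangement would be poor, and that the barrier should therefore be high. The forecaster argued that the alkyne could ease matters by taking up the nitrogen lone pair at C5 while C8-C5 loosens. It expected the opening of the ring and the methyl group on C7 to stabilise the later part of the path, so that the barrier should lie somewhat under that of an unassisted alkyl shift. For the geometry, the forecaster pictured a new bond to nitrogen that would be advanced yet incomplete, and it expected the departing carbon-carbon bond to be stretched substantially. The forecaster judged bond making and bond breaking to be about equally progressed, and it concluded that the transition state would be central.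

The geometry of the saddle point comes first. The new bond appears in the optimised structure as C5-N2 measuring 1.48 Å at the transition state, to be set beside C5-N2 measuring 1.34 Å at the product end of the path. The blind forecast of 1.98 Å for C5-N2 at the transition state came out 0.50 Å too long. The bond that carries the alkynyl group in the reactant starts as C8-C5 measuring 1.46 Å at the reactant end of the path, and the saddle point has C8-C5 measuring 1.55 Å at the transition state. On this distance, the forecast of 2.15 Å for C8-C5 came out 0.60 Å too long. The ring bond completes the set of distances, with C7-N2 measuring 1.46 Å at the reactant end of the path and C7-N2 measuring 1.82 Å at the transition state.

How far each bond has come is a question for the bond orders; by bond order is meant the Wiberg bond order in the IAO basis, by charge the IAO charge, at B3LYP-D3(BJ)/def2-SVP. In the calculation C5-N2 has made 74% of its change in bond order at the transition state, whereas C8-C5 has made 14% of its change in bond order. For the ring bond, C7-N2 has made 44% of its change in bond order. Bond making thus runs ahead of bond breaking, contrary to the forecast that the two would be about equally progressed. Across the set, the three forming and breaking bonds have made 44% of their change in bond order on average, and the analysis assigns a synchronicity of 0.66 at the transition state. Regarding the place of the saddle point on the path, the blind forecast that the transition state would be central holds: the saddle point is central.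

The energies remain, and their convention has to be fixed: the level is ωB97M-V/def2-TZVP//B3LYP-D3(BJ)/def2-SVP in the gas phase and the energies are given in electronic energy, unless something else is named; a barrier is counted from the minimum at the reactant end of the path. The two ends of the path are separated by a reaction energy of -1.9 kcal/mol in electronic energy between the minima at the two ends of the path at ωB97M-V/def2-TZVP//B3LYP-D3(BJ)/def2-SVP in the gas phase. Two other functionals on the same geometries provide a frame for the height of the saddle point, namely a 63.7 kcal/mol barrier in electronic energy above the minimum at the reactant end of the path at B3LYP-D3(BJ)/def2-SVP in the gas phase and a 73.1 kcal/mol barrier in electronic energy above the minimum at the reactant end of the path at M06-2X/def2-TZVP//B3LYP-D3(BJ)/def2-SVP in the gas phase. The reference treatment yields a 69.1 kcal/mol barrier in electronic energy above the minimum at the reactant end of the path at ωB97M-V/def2-TZVP//B3LYP-D3(BJ)/def2-SVP in the gas phase. The blind forecast of 44.0 kcal/mol for the barrier in electronic energy above the minimum at the reactant end of the path at ωB97M-V/def2-TZVP//B3LYP-D3(BJ)/def2-SVP in the gas phase came out 25.1 kcal/mol too low.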